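`OC[OH:1].C#[C:8][C:6]#C`

Notes to self on one exchange step. The reacting oxygen O1 carries H1, and the carbon next to O1 carries a second hydroxyl group. C6 and C8 are the two inner carbons of the diyne: each one holds a triple bond to a terminal carbon, and C6-C8 is the single bond joining them. The reaction as drawn: `OC[OH:1].C#[C:8][C:6]#C>>C#[C:6][O:1]CO.C#[CH:8]`. H1-C8 forms, O1-C6 forms, O1-H1 breaks and C6-C8 breaks, and the reacting atoms O1, C6, C8 and H1 make a ring of four atoms at the transition state.

The forecaster reasoned that nothing would catalyse this step and no charge would be stabilised. The forecaster expected a very high barrier because C6-C8 would be one of the strongest single bonds in any molecule. It thought the ring of four atoms and the sideways migration of H1 onto a linear carbon would add to that cost. The forecaster expected O1-C6 to change before H1-C8 because O1 would act as a nucleophile toward an electron-poor carbon. C6-C8 would only begin to stretch at that stage. The forecaster pictured C8 reaching for H1 only once C6-C8 was well broken. That sequence would give two stages through a single transition state. The forecaster judged that the transition state would be late because the hard work of cleaving C6-C8 would come late.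

Housekeeping: barriers are counted from the complex of the two partners; unless something else is named they are given in electronic energy, in the gas phase, at B3LYP-D3(BJ)/def2-SVP. For the bonds, by bond order is meant the Wiberg bond order in the IAO basis, by charge the IAO charge.

Now the path; the atoms to watch are O1, C6 and H1. 25% into the stretch of the path in which the bonds change, the electronic energy at B3LYP-D3(BJ)/def2-SVP in the gas phase stands at 46.6 kcal/mol above the complex of the two partners; H1-C8 is 2.24 Å long (bond order 0.01), O1-C6 is 1.61 Å long (0.59), O1-H1 is 0.97 Å long (0.82), C6-C8 is 1.41 Å long (1.13).

Where does the transition state lie? The transition state comes at 48% of the stretch of the path in which the bonds change. The blind forecast that the transition state would be late does not hold: judged by how far the bond changes have come at the transition state, 50% on average (under 40% early, over 60% late), the transition state is central; the per cent of the stretch says where it lies on the way, which is another measure.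

Now the height of that saddle point. The calculation gives a 92.9 kcal/mol barrier in electronic energy above the complex of the two partners at ωB97M-V/def2-TZVP//B3LYP-D3(BJ)/def2-SVP in the gas phase. Beside it stands an 83.9 kcal/mol barrier in electronic energy above the complex of the two partners at B3LYP-D3(BJ)/def2-SVP in the gas phase. The blind forecast of 68.0 kcal/mol for the barrier in electronic energy above the complex of the two partners at B3LYP-D3(BJ)/def2-SVP in the gas phase lies 15.9 kcal/mol under the calculated value.

Do the bonds change together or one after the other? O1-C6 reaches half of its change at 24% of the stretch of the path in which the bonds change; O1-H1 reaches half of its change at 47% of that stretch. Then H1-C8 reaches half of its change at 49% of that stretch, and C6-C8 reaches half of its change at 75% of that stretch. The blind forecast that C8 would reach for H1 only once C6-C8 was well broken does not hold: H1-C8 changes before C6-C8. Along the path O1-H1 and H1-C8 change together. Turning to the pair O1-C6 and H1-C8: the blind forecast that O1-C6 would change before H1-C8 along the path holds: along the path O1-C6 changes before H1-C8. As for the shape of the path, the forecast that the path would run in two stages holds: the path runs in two stages through a single transition state, with no minimum between them.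

The atoms to watch now are C6, C8 and H1. 76% into the stretch of the path in which the bonds change, the electronic energy at B3LYP-D3(BJ)/def2-SVP in the gas phase stands at 67.3 kcal/mol above the complex of the two partners; H1-C8 is 1.10 Å long (bond order 0.81), O1-C6 is 1.36 Å long (1.03), O1-H1 is 1.91 Å long (0.03), C6-C8 is 1.73 Å long (0.59).

At 76% of that stretch the path is not yet at its end: the energy there lies 45.9 kcal/mol above the minimum at the product end of the path. The calculation finds a 21.4 kcal/mol reaction energy in electronic energy between the minima at the two ends of the path at B3LYP-D3(BJ)/def2-SVP in the gas phase.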